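`O(C[CH:6]=[CH2:8])c1c(cc(c[c:4]1)OC)/C=C1/SC(NC1=O)=S`

A: How high is the barrier for the aryl radical at C4 to bond to C6 of its own allyl group?

B: Draw it first.

A: The step is `O(C[CH:6]=[CH2:8])c1c(cc(c[c:4]1)OC)/C=C1/SC(NC1=O)=S>>c1c(cc(/C=C2\C(=O)NC(=S)S2)c2[c:4]1[C@H:6](CO2)[CH2:8])OC`.

B: What kind of step is that?

A: What happens here is a closure of a five-membered ring by an aryl radical on an allyl group.

B: Which bonds change?

A: C6-C4 forms. C8-C6, a double bond in the reactant, turns into a single bond. The product is drawn with the radical on C8, a methylene end.

B: What sits around the reacting atoms?

A: C4 belongs to the benzene ring, next to the carbon that bears the oxygen. That oxygen reaches C6 through one methylene carbon, so the allyl group is tethered to the ring. The benzene ring also carries a methoxy group and a ring of sulfur and nitrogen, attached through a carbon-carbon double bond.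

B: How far apart are C4 and C6 in the transition structure, and what does the double bond look like there?

A: The transition state has C6-C4 at 2.32 Å in the transition structure, with a C8-C6 length of 1.34 Å at the saddle.

B: And on either side of it?

A: The reactant has C8-C6 at 1.32 Å at the path's start. The product has C6-C4 of length 1.52 Å at the product end of the path and C8-C6 at 1.48 Å at the product end.

B: So how high is it?

A: Note that the scale is gas-phase electronic energy, from the starting minimum. The source of the geometries and energies is a neural network potential, OrbMol v2. For this ring closure the computation yields a barrier of 2.2 kcal/mol. The path was traced from one initial conformer.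

B: And the balance of the whole step?

A: The computed balance is a -34.6 kcal/mol reaction energy from start to end of the path. The potential mimics ωB97M-V in def2-TZVPD.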